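Notes to self on `C[C:8](=O)[CH2:2]O[C:1](=O)[OH:3]>>O=[C:1]1O[CH2:2]1.C[C:8](=O)[OH:3]`. On seeing the structures, the forecaster thought of a four-centre exchange. As drawn, the reactant `C[C:8](=O)[CH2:2]O[C:1](=O)[OH:3]` carries an acetyl group on the methylene carbon C2 and a carbonic acid end whose hydroxyl oxygen is O3. C2-C8 breaks and C1-O3 breaks. C2-C1 forms and C8-O3 forms. The products are `O=[C:1]1[CH2:2]O1`, a three-membered ring, and `CC(=O)O`. The oxygen between C1 and C2 keeps both of its bonds throughout.

The forecaster reasoned that such an exchange around a tight rectangle of atoms would have weak orbital overlap. It reasoned that no hydrogen moves and no wider relay is on offer, so that nothing would help the barrier. The forecaster judged the small-ring product with its carbonyl group to be destabilised, and it thought that the acetic acid would not make up for this. From that the forecaster inferred a strongly energy-costing step, so the transition state should lie close to the products. The two forming bonds should then already be fairly short. For C2-C1 the forecaster pictured a distance somewhat beyond the final bond but past a mere contact. C8-O3 was expected to be the shorter of the two, because the forecaster pictured O3 as already partly released from C1. Poor geometry and a costly reaction combined should give a barrier above those of typical one-step rearrangements.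

Now the calculation, geometry to begin with. The reacting atoms form a ring of four atoms at the saddle point, and the path has a single stage. For the carbon-carbon bond that closes the small ring, the optimised saddle point has a C2-C1 distance of 1.69 Å at the transition state, against a C2-C1 distance of 1.45 Å at the product end of the path. The blind forecast of 2.05 Å for C2-C1 at the transition state was 0.36 Å too long. The acyl carbon and the hydroxyl oxygen stand at a C8-O3 distance of 1.78 Å, on the way to a C8-O3 distance of 1.35 Å at the product end of the path. On this second contact, the blind forecast of 1.85 Å for C8-O3 at the transition state was 0.07 Å too long, which counts as a hit. But the guess that C8-O3 would be the shorter forming bond does not hold: at the transition state C2-C1 is the shorter. For the two breaking bonds I note a C2-C8 distance of 2.31 Å and a C1-O3 distance of 1.55 Å.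

How far has each bond come? A convention to keep in mind: bond orders are Wiberg bond orders in the IAO basis and charges are IAO charges, at B3LYP-D3(BJ)/def2-SVP. Going round the ring, C2-C1 stands at 57% of its change in bond order at the transition state, and C8-O3 stands at 40% of its change in bond order. On the breaking side, C2-C8 stands at 76% of its change in bond order, while C1-O3 stands at 36% of its change in bond order. As for the sequence, along the path C2-C8 changes before C8-O3, and along the path C2-C8 changes before C1-O3. Over the whole set, the four forming and breaking bonds have made 52% of their change in bond order on average at the transition state, and I also note a synchronicity of 0.82 at the transition state. Where the saddle point sits on the path: the blind forecast that the transition state would be late does not hold: the transition state is central.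

The charges are worth a line for later. The methylene carbon goes from C2 with a charge of -0.10 e at the reactant end of the path to C2 with a charge of -0.23 e at the transition state. The acyl carbon goes from C8 with a charge of 0.38 e at the reactant end of the path to C8 with a charge of 0.49 e at the transition state.

Energies come at the end. The convention: barriers are counted from the minimum at the reactant end of the path; unless something else is named they are given in electronic energy, in the gas phase, at ωB97M-V/def2-TZVP//B3LYP-D3(BJ)/def2-SVP. Between the two ends, the computed path has a reaction energy in electronic energy between the minima at the two ends of the path at ωB97M-V/def2-TZVP//B3LYP-D3(BJ)/def2-SVP in the gas phase that comes to 30.5 kcal/mol. For the climb itself, on the geometries optimised at B3LYP-D3(BJ)/def2-SVP, the saddle point's and those of the minima on both sides, the barrier in electronic energy above the minimum at the reactant end of the path in the gas phase comes to 95.9 kcal/mol at B3LYP-D3(BJ)/def2-SVP, 97.1 kcal/mol at M06-2X/def2-TZVP and 96.5 kcal/mol at ωB97M-V/def2-TZVP. The blind forecast of 75.0 kcal/mol for the barrier in electronic energy above the minimum at the reactant end of the path at ωB97M-V/def2-TZVP//B3LYP-D3(BJ)/def2-SVP in the gas phase was 21.5 kcal/mol too low.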